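A: In `FC(F)(F)[C:8](=[O:3])[N-:1][N+:5]#[C:9]c1ccccc1>>FC(F)(F)[c:8]1[o:3][c:9](-c2ccccc2)[n:5][n:1]1` the one new bond is C9-O3: it forms. Nothing breaks outright, and the other changes are changes of order: C8-O3 drops to a single bond, C9-N5 drops to a double bond, and N1-C8 rises to a double bond.

B: Where do those atoms sit in the reactant as drawn?

A: It is an open chain that runs O3, C8, N1, N5, C9. C8 bears the trifluoromethyl group and has a double bond to O3. N1 carries a formal negative charge. N5 carries a formal positive charge and is triply bonded to C9, and C9 bears the phenyl group. The two formal charges cancel, so the molecule is neutral overall.

B: And what does the product look like?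

A: Count round `FC(F)(F)[c:8]1[n:1][n:5][c:9](-c2ccccc2)[o:3]1`: O3, C8, N1, N5, C9. That is a five-membered ring with one oxygen and two adjacent nitrogens. O3 is now bonded to both C8 and C9, and C9 has three neighbours: N5, O3 and a carbon of the phenyl group.

B: Does any atom leave, or does a hydrogen shift?

A: Neither. Both sides hold the same atoms, so reactant and product are isomers. The only hydrogens stand on the phenyl ring, and that ring takes no part in the bond changes. The trifluoromethyl group stays on C8 throughout.

B: So four bonds change, spread over five atoms, and one of them closes the ring. How high is the saddle point on the way from `O=C([N-][N+]#Cc1ccccc1)C(F)(F)F` to that ring?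

A: Each number in a solvent rests on single points at the gas-phase geometries, in electronic energy at B3LYP-D3(BJ)/def2-SVP, and is set against the gas phase; the barrier is counted from the minimum at the reactant end of the path; up to 0.5 kcal/mol counts as about the same. The calculation finds for this step a barrier of 7.6 kcal/mol in the gas phase.

B: In the conductor-like model acetonitrile raises the barrier by 1.8 kcal/mol and toluene raises it by 0.9 kcal/mol.

A: In SMD acetonitrile raises the barrier by 2.1 kcal/mol and toluene raises it by 1.7 kcal/mol.

B: Between the conductor-like model and SMD the barrier differs most for toluene: by 0.8 kcal/mol, SMD's being the higher.

A: By charge is meant the IAO charge. As drawn, the labelled atoms are the oxygen O3, the carbon C8 that bears the trifluoromethyl group, the nitrogens N1 and N5, and the carbon C9 that bears the phenyl group; at them C9-O3 forms, C8-O3 drops to a single bond, C9-N5 drops to a double bond and N1-C8 rises to a double bond.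

B: The labelled atoms bear about as much charge, whatever its sign, at the transition state as at the reactant end of the path.

A: In every 100 steps computed alike whose labelled atoms bear about as much charge, signs aside, at the transition state, acetonitrile in the conductor-like model lowers the barrier in 46, raises it in 18 and leaves it about the same in 36: this step belongs to the 18 with the higher barrier; in SMD acetonitrile raises this step's barrier.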